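Problem. For the hydrogen shift `OCc1n[nH][cH:5][n:6]1>>OCc1n[nH][c-:5][nH+:6]1`, how high is the barrier above the reactant, and how long are N6-H5 and C5-H5 at the transition state? The answer is wanted in the following convention. Bond orders (Wiberg, IAO basis) and IAO charges are ours, at B3LYP-D3(BJ)/def2-SVP on the geometries of the data set of Grambow, Pattanaik and Green, as is any energy named at that level. The saddle point and the energies at B97-D3/def2-mSVP are that set's own: electronic energies in the gas phase, each side as the set optimised it. The set checked that the motion of the imaginary mode fits the bonds that change, and it reports no path followed down from the saddle point.

Solution. The reactant `OCc1[n:6][cH:5][nH]n1` is a five-membered ring with three nitrogen atoms and a hydroxymethyl group on one ring carbon. The other ring carbon, C5, bears H5 and is bonded directly to the ring nitrogen N6. In the product `OCc1n[nH][c-:5][nH+:6]1` the former H5 sits on N6, which is drawn with a positive formal charge, and C5 is drawn with a negative one. Two bonds change: C5-H5 breaks and N6-H5 forms. C5 and N6 are neighbours, so the reacting atoms form a ring of three atoms at the saddle point.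

What kind of saddle point does that give? The forecaster reasoned that a hydrogen bridging two directly bonded atoms would have both partial bonds stretched. It thought the product would lie above the reactant in energy, so that the breaking bond should be stretched somewhat further than the forming one. The forecaster argued that the bond from the ring carbon to hydrogen would be costly to break in so tight an arrangement, and it expected a high barrier. The hydroxymethyl group was thought to count for little at its distance from the reacting atoms.

Now the geometry. The reference values are C5-H5 at 1.08 Å in the reactant and N6-H5 at 1.01 Å in the product. The calculation gives lengths of 1.25 Å for N6-H5 and 1.32 Å for C5-H5 at the transition state. On the forming bond: the forecast of 1.30 Å for N6-H5 came out 0.05 Å too long, which counts as a hit. On the breaking bond: the forecast of 1.35 Å for C5-H5 came out 0.03 Å too long, which counts as a hit. The bond orders place the saddle point between the two sides: the two forming and breaking bonds have made 51% of their change in bond order on average, and the transition state is central.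

Now the energies. The calculation gives a barrier above the reactant that comes to 73.8 kcal/mol. On this height: the blind forecast of 65.0 kcal/mol for the barrier came out 8.8 kcal/mol too low. The step comes with a 27.6 kcal/mol reaction energy. The way back has a reverse barrier of 46.2 kcal/mol above the product.

In short: a barrier of 73.8 kcal/mol above the reactant at B97-D3/def2-mSVP; N6-H5 at 1.25 Å and C5-H5 at 1.32 Å at the transition state.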